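I start with what hangs on the reacting atoms in `C[N:3]=[N+:4]=[N-:7].C[C:8](C=O)=[CH2:2]>>C[N:3]1[N:4]=[N:7][C@:8](C)(C=O)[CH2:2]1`. On the azide, N3 carries a methyl group and N7 is the bare end of the nitrogen chain. On the alkene, C2 is a plain methylene end, while C8 carries a methyl group and an aldehyde group. The step drawn here, read from left to right, is a 1,3-dipolar cycloaddition of an azide to an alkene. As drawn, N3-C2 forms and N7-C8 forms, and a five-membered ring closes through N3, N4, N7, C8 and C2. In the product, N3-N4 drops to a single bond and C2-C8 drops to a single bond. C8 becomes a ring carbon that keeps both its methyl group and its aldehyde group.

What does this step cost, and what does it give back? How much of each answer hangs on the level chosen? The saddle point and the minima on both sides were optimised at B3LYP-D3(BJ)/def2-SVP in the gas phase. At that saddle point the reacting atoms form a ring of five atoms. The structure is s-cis: the carbonyl group on C8 has its oxygen on the same side of its bond to C8 as the double bond C2-C8. Every other level here is a single point on those structures, a new price on the same saddle point and the same minima.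

To keep the count straight, unless something else is named, barriers are counted from the separated molecules and given in electronic energy, in the gas phase, at B3LYP-D3(BJ)/def2-SVP. For the step as drawn, the calculation gives a 12.2 kcal/mol barrier above the separated molecules, in electronic energy at B3LYP-D3(BJ)/def2-SVP in the gas phase. The whole step comes with a -24.6 kcal/mol reaction energy between the separate, relaxed molecules of the two sides, in electronic energy at B3LYP-D3(BJ)/def2-SVP in the gas phase.

Next in line is the same basis set with the dispersion term taken out. This single point comes to an 18.7 kcal/mol barrier above the separated molecules, in electronic energy at B3LYP/def2-SVP//B3LYP-D3(BJ)/def2-SVP in the gas phase. For the whole step it has a -18.8 kcal/mol reaction energy between the separate, relaxed molecules of the two sides, in electronic energy at B3LYP/def2-SVP//B3LYP-D3(BJ)/def2-SVP in the gas phase. Counting that term on its own, at B3LYP-D3(BJ)/def2-SVP, in electronic energy, the D3(BJ) dispersion term lowers the barrier, counted from the separated molecules, by 6.5 kcal/mol.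

The last level has a functional of its own and a basis set of its own. That single point gives a 16.8 kcal/mol barrier above the separated molecules, in electronic energy at M06-2X/6-311+G(d,p)//B3LYP-D3(BJ)/def2-SVP in the gas phase. The whole step there carries a -28.4 kcal/mol reaction energy between the separate, relaxed molecules of the two sides, in electronic energy at M06-2X/6-311+G(d,p)//B3LYP-D3(BJ)/def2-SVP in the gas phase. Put as a shift, from B3LYP-D3(BJ)/def2-SVP to M06-2X/6-311+G(d,p)//B3LYP-D3(BJ)/def2-SVP the barrier, counted from the separated molecules, rises by 4.6 kcal/mol; both barriers are in electronic energy in the gas phase.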